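How do the bonds change in `CC(C)(C)[C:4](=[O:2])[N-:3][N+:6]#[C:1]c1ccccc1>>CC(C)(C)[c:4]1[o:2][c:1](-c2ccccc2)[n:6][n:3]1`, and how high is the barrier for that step?

One new bond has to be made, C1-O2, and no bond has to be broken outright; the other changes are changes of bond order. Take the structure on the left and read along its chain. C4 carries the tert-butyl group and is the carbon of a carbonyl, with O2 as its oxygen. C4 is also joined to N3, which bears a formal negative charge. N3 is joined to N6, which bears a formal positive charge, and N6 is triply bonded to C1, the carbon that carries the phenyl group. So the chain runs O2, C4, N3, N6, C1, with O2 and C1 at its two ends. Joining those ends closes a ring.

Now the bookkeeping. O2 starts with two bonds to C4, and it needs one of them free for C1: C4-O2 drops to a single bond. C4 then needs a fourth bond again, and N3 supplies it: N3-C4 rises to a double bond, which uses up the negative charge on N3. C1 has taken on O2, so it cannot keep three bonds to N6: C1-N6 drops to a double bond, which leaves N6 with no formal charge. The link between the two nitrogens stays single, and the tert-butyl and phenyl groups stay bonded to their carbons. The product as drawn has a five-membered ring of one oxygen, two nitrogens and two carbons, with both formal charges gone.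

No structure was relaxed in a solvent: each number there rests on single points at the gas-phase geometries and is set against the gas phase; energies are electronic, at B3LYP-D3(BJ)/def2-SVP, the barrier counted from the minimum at the reactant end of the path; 0.5 kcal/mol or less counts as about the same. For this ring closure the calculation finds a barrier of 6.4 kcal/mol in the gas phase. Acetonitrile raises the barrier by 1.4 kcal/mol in the conductor-like model and raises it by 1.5 kcal/mol in SMD. Toluene raises the barrier by 0.7 kcal/mol in the conductor-like model and raises it by 1.4 kcal/mol in SMD. Of the two solvents in the conductor-like model, acetonitrile gives the higher barrier, by 0.7 kcal/mol. Charges are IAO charges. The labelled atoms are C1, the carbon bearing the phenyl group; O2, the carbonyl oxygen; C4, the carbonyl carbon bearing the tert-butyl group; N3, the nitrogen joined to C4; and N6, the nitrogen joined to C1; at them C1-O2 forms, N3-C4 rises to a double bond, C1-N6 drops to a double bond and C4-O2 drops to a single bond. Signs aside, the labelled atoms bear about as much charge at the transition state as at the reactant end of the path. In every 100 steps computed alike whose labelled atoms bear about as much charge, signs aside, at the transition state, acetonitrile in the conductor-like model lowers the barrier in 46, raises it in 18 and leaves it about the same in 36: this step belongs to the 18 with the higher barrier; in SMD acetonitrile raises this step's barrier.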